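The first thought on seeing `Clc1ccc([N:8]=[N+:7]=[N-:2])cc1.c1coc([C:6]#[CH:3])c1>>Clc1ccc(-[n:8]2[n:7][n:2][c:6](-c3ccco3)[cH:3]2)cc1` is of a chain of three nitrogens and a carbon-carbon triple bond closing into one five-membered ring. As drawn, from left to right, this step is a 1,3-dipolar cycloaddition of an azide to an alkyne. Partner A is `[N-:2]=[N+:7]=[N:8]c1ccc(Cl)cc1`, which bears N2, N7 and N8, and partner B is `[CH:3]#[C:6]c1ccco1`, which bears C3 and C6. In the drawing N8 carries the chlorophenyl ring, C6 carries the furan ring and C3 carries a hydrogen. Two new bonds form, N8-C3 and N2-C6.

The forecaster reasoned that no catalyst would be there to lower the barrier by activating the triple bond. The chlorine on the azide ring should withdraw electrons mildly and the furan ring should donate mildly. The forecaster thought this would help the match between the partners somewhat, but it judged the help too slight to make the step facile. Both forming bonds should be long but unequal. The forecaster argued that N2 would be the more electrophilic end of the azide and that the furan ring would enrich the triple bond. N2-C6 should therefore be somewhat more advanced, and N8-C3 should trail slightly. The forecaster pictured the ring still far from closed and the triple bond only partly bent, and it concluded that the transition state should sit near the middle of the path.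

The saddle point found by the calculation carries a single imaginary frequency of 383i cm-1, and in it the reacting atoms form a ring of five atoms. The new bond at the terminal carbon comes out with N8-C3 measuring 2.18 Å at the transition state. The forecast of 2.28 Å for N8-C3 proved 0.10 Å too long, which counts as a hit. For the bond at the furan-bearing carbon, the optimised structure has N2-C6 measuring 2.22 Å. The forecast of 2.18 Å for N2-C6 proved 0.04 Å too short, which counts as a hit. The motion across the saddle point stretches both: N8-C3 makes up 38% of the stretching of the two forming bonds in the imaginary mode, and N2-C6 makes up 62% of the stretching of the two forming bonds in the imaginary mode.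

The next question is how far the bonding has come. Charges are IAO charges and bond orders are Wiberg bond orders in the IAO basis, at B3LYP-D3(BJ)/def2-SVP. The bond order of N8-C3 at the transition state, 0.28, and that of N2-C6, 0.28, are about the same. In the azide chain the saddle point has a bond order of 1.42 for N8-N7 at the transition state and a bond order of 2.14 for N7-N2, and the triple bond stands at a bond order of 2.44 for C3-C6. Over the whole path, N8-C3 has made 22% of its change in bond order, and N2-C6 has made 21% of its change in bond order. On average the two forming bonds stand at 22% of their change in bond order, with a synchronicity of 0.98 at the transition state. At the transition state, N8-C3 and N2-C6 are about equally far along. Along the path the bonds change in one stage, and along the path N2-C6 and N8-C3 change together. The blind forecast that the transition state would be central does not hold: this is an early transition state.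

What remains is the energy of the climb. Energies are given in electronic energy at ωB97M-V/def2-TZVP//B3LYP-D3(BJ)/def2-SVP in the gas phase and a barrier is counted from the separated molecules, unless something else is named. For the step as a whole the calculation gives a reaction energy that comes to -73.6 kcal/mol between the separate, relaxed molecules of the two sides, in electronic energy at ωB97M-V/def2-TZVP//B3LYP-D3(BJ)/def2-SVP in the gas phase. Deforming the partners for the saddle point carries a cost: the electronic distortion energy of partner A at B3LYP-D3(BJ)/def2-SVP in the gas phase, 17.3 kcal/mol, is larger than that of partner B, 8.4 kcal/mol. Between the frontier orbitals of the two partners, the gap from the HOMO of partner B to the LUMO of partner A at B3LYP-D3(BJ)/def2-SVP, 4.9 eV, is smaller than the gap from the HOMO of partner A to the LUMO of partner B at B3LYP-D3(BJ)/def2-SVP, 5.5 eV. Against the cost of deformation stands an electronic interaction energy of -12.5 kcal/mol between the two distorted partners at the transition state at B3LYP-D3(BJ)/def2-SVP in the gas phase. The 17.3 kcal/mol of electronic energy to distort partner A, the 8.4 kcal/mol of electronic energy to distort partner B and the electronic interaction energy of -12.5 kcal/mol between them add up to the barrier of 13.2 kcal/mol in electronic energy above the separated molecules at B3LYP-D3(BJ)/def2-SVP in the gas phase. The climb itself has a barrier that comes to 18.8 kcal/mol above the separated molecules, in electronic energy at ωB97M-V/def2-TZVP//B3LYP-D3(BJ)/def2-SVP in the gas phase. The blind forecast of 25.0 kcal/mol for the barrier in electronic energy above the separated molecules at ωB97M-V/def2-TZVP//B3LYP-D3(BJ)/def2-SVP in the gas phase proved 6.2 kcal/mol too high.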